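`C[S:9]Cc1ccco1.CO[CH2:4][Br:6]`

Look first at the two reacting atoms. S9 is a sulfide sulfur with two carbon neighbours: a methyl group and a methylene that links it to a furan ring. C4 is a methylene carbon that carries the methoxy oxygen on one side and Br6 on the other. The step as drawn is `C[S:9]Cc1ccco1.CO[CH2:4][Br:6]>>CO[CH2:4][S@@+:9](C)Cc1ccco1.[Br-:6]`.

The step drawn here, read from left to right, is a bimolecular alkylation of a sulfide by an alkyl halide to a sulfonium salt.

The new S9-C4 bond forms and C4-Br6 breaks, which leaves a sulfonium centre with a positive charge and a free bromide.

How high should the climb be, judging from these structures? The forecaster reasoned that the methoxy oxygen would lend a lone pair to C4 as bromide leaves. It thought bromide an excellent leaving group. The forecaster judged sulfur a soft nucleophile suited to that carbon. One would expect all of this to pull the barrier down against a simple primary alkyl bromide.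

And where should the step end? The forecaster reasoned that a neutral pair turned into two ions would be uphill with no medium around it. It expected the surrounding polar medium to stabilise both ions. It concluded that the separated products should lie below the reactants.

The barrier comes next. What follows is electronic energy at ωB97M-V/def2-TZVP on geometries from B3LYP-D3(BJ)/ma-def2-SVP (with p functions on hydrogen) in a conductor-like polarizable continuum model of acetonitrile wherever nothing else is named, with each barrier counted from the separated molecules; the geometries were optimised in that medium too. In the calculation the saddle point has a barrier in electronic energy above the separated molecules at ωB97M-V/def2-TZVP//B3LYP-D3(BJ)/ma-def2-SVP (with p functions on hydrogen) in a conductor-like polarizable continuum model of acetonitrile that comes to 7.3 kcal/mol. The blind forecast of 9.0 kcal/mol for the barrier in electronic energy above the separated molecules at ωB97M-V/def2-TZVP//B3LYP-D3(BJ)/ma-def2-SVP (with p functions on hydrogen) in a conductor-like polarizable continuum model of acetonitrile came out 1.7 kcal/mol too high, which counts as a hit.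

From where is that climb counted? The two partners can also sit together as a complex at the reactant end of the path. Measured from there, the computed saddle point has a barrier in electronic energy above the complex of the two partners at ωB97M-V/def2-TZVP//B3LYP-D3(BJ)/ma-def2-SVP (with p functions on hydrogen) in a conductor-like polarizable continuum model of acetonitrile that comes to 10.6 kcal/mol. The geometry's own functional allows the same comparison of the two zeros. Counted from the complex of the two partners the barrier in electronic energy at B3LYP-D3(BJ)/ma-def2-SVP (with p functions on hydrogen) in a conductor-like polarizable continuum model of acetonitrile is 4.1 kcal/mol higher than counted from the separated molecules. One caution: in a basis of this size each partner borrows the other's basis functions once the two are close, which lowers the complex and the transition state by a few kcal/mol against the separated molecules (basis-set superposition).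

How does the climb respond when the structures stay fixed and only the method behind the energy changes? With the saddle point and the minima on both sides kept as optimised at B3LYP-D3(BJ)/ma-def2-SVP (with p functions on hydrogen), the barrier in electronic energy above the separated molecules in a conductor-like polarizable continuum model of acetonitrile comes to 2.4 kcal/mol at B3LYP-D3(BJ)/ma-def2-SVP (with p functions on hydrogen), 6.7 kcal/mol at PBE0-D3(BJ)/def2-TZVP, 7.6 kcal/mol at ωB97X-D/def2-TZVP and 7.3 kcal/mol at ωB97M-V/def2-TZVP.

Last comes the surrounding medium, on the same geometries. Start with the medium of the geometry: going from the gas phase to a conductor-like polarizable continuum model of acetonitrile at B3LYP-D3(BJ)/ma-def2-SVP (with p functions on hydrogen), both on the geometries optimised in a conductor-like polarizable continuum model of acetonitrile, in electronic energy, lowers the barrier, counted from the separated molecules, by 11.8 kcal/mol. Another case: going from the gas phase to a conductor-like polarizable continuum model of dichloromethane at B3LYP-D3(BJ)/ma-def2-SVP (with p functions on hydrogen), both on the geometries optimised in a conductor-like polarizable continuum model of acetonitrile, in electronic energy, lowers the barrier, counted from the separated molecules, by 10.5 kcal/mol. And a third: going from the gas phase to a conductor-like polarizable continuum model of water at B3LYP-D3(BJ)/ma-def2-SVP (with p functions on hydrogen), both on the geometries optimised in a conductor-like polarizable continuum model of acetonitrile, in electronic energy, lowers the barrier, counted from the separated molecules, by 12.1 kcal/mol.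

Where does the step lead? The path ends with a reaction energy in electronic energy between the minima at the two ends of the path at ωB97M-V/def2-TZVP//B3LYP-D3(BJ)/ma-def2-SVP (with p functions on hydrogen) in a conductor-like polarizable continuum model of acetonitrile that comes to -5.1 kcal/mol. The same ends show a reaction energy in electronic energy between the minima at the two ends of the path at B3LYP-D3(BJ)/ma-def2-SVP (with p functions on hydrogen) in a conductor-like polarizable continuum model of acetonitrile that comes to -5.3 kcal/mol. The two sides show a reaction energy in electronic energy between the separate, relaxed molecules of the two sides at ωB97M-V/def2-TZVP//B3LYP-D3(BJ)/ma-def2-SVP (with p functions on hydrogen) in a conductor-like polarizable continuum model of acetonitrile that comes to -1.6 kcal/mol. The blind forecast of -7.0 kcal/mol for the reaction energy in electronic energy between the separate, relaxed molecules of the two sides at ωB97M-V/def2-TZVP//B3LYP-D3(BJ)/ma-def2-SVP (with p functions on hydrogen) in a conductor-like polarizable continuum model of acetonitrile came out 5.4 kcal/mol too low.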